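`C1CC1[C:2]#[N+:5][O-:3].COC[C:1]#[CH:6]>>COC[c:1]1[c:2](C2CC2)[n:5][o:3][cH:6]1`

`CC[C:2]#[N+:5][O-:3].COC[C:1]#[CH:6]>>CC[c:2]1[n:5][o:3][cH:6][c:1]1COC`

Read from left to right, both reactions drawn here are of one class: each is a 1,3-dipolar cycloaddition of a nitrile oxide to an alkyne.

The single change between the two structures is the group on C2: a cyclopropyl ring in the cyclopropyl member, an ethyl group in the ethyl member. Everything else in the two reactions is common to both. Each nitrile oxide is a chain of three atoms, C2, N5 and O3, with a triple bond C2-N5, a single bond N5-O3, a formal positive charge on N5 and a formal negative charge on O3. The alkyne is the same molecule in both members: its triple bond is C1-C6, the end atom C6 bears a hydrogen, and C1 bears a methoxymethyl group. Two bonds form, C2-C1 and O3-C6, joining the ends of the nitrile oxide to the two alkyne carbons. No bond breaks as drawn: C2-N5 and C1-C6 remain as bonds of the new ring. The varied group is attached directly to C2, a reacting atom that gains a bond; the cyclopropyl ring is joined there through one of its three carbons, the ethyl group through its methylene carbon. Each product is an isoxazole, a ring of five atoms running O3, N5, C2, C1, C6, and it carries no formal charges.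

Every barrier below is computed at B3LYP-D3(BJ)/def2-SVP in the gas phase; a gap is called only where it is larger than 1.0 kcal/mol; the two barriers have the same kind of zero: the separated molecules; each structure is optimised at B3LYP-D3(BJ)/def2-SVP, and the harmonic frequencies are computed on it at the same level; a free energy here means 298.15 K and an ideal gas at 1 atm for every molecule; at the saddle point the two molecules move as one: of two molecules' translation and rotation only one molecule's is left, and the free energy counts that loss where the electronic energy does not. The barriers in electronic energy are 9.5 kcal/mol for the cyclopropyl member and 8.4 kcal/mol for the ethyl member; between the two lies a gap of 1.1 kcal/mol, the ethyl member being the lower. The cyclopropyl member's barrier stands at 22.5 kcal/mol and the ethyl member's at 21.6 kcal/mol in free energy; at 0.9 kcal/mol apart the two are too close to call. The barriers move by +13.0 kcal/mol for the cyclopropyl member and by +13.2 kcal/mol for the ethyl member between electronic energy and free energy: the gap (the ethyl member's barrier less the cyclopropyl member's) goes from -1.1 kcal/mol to -0.9 kcal/mol and so moves by 0.2 kcal/mol. Taking the counted pairs of the class together, 182 pairs of 139 reactions, the median size of a barrier's move is 12.2 kcal/mol, that of a gap's move 0.6 kcal/mol; 1.2 kcal/mol or less is the move of eight gaps in ten; 99 of the pairs have a gap that is called in electronic energy: in free energy the order is kept in 81 of these, turned round in 1 and too close to call in 17; this pair is one of those counted. Should a further pair of this class come up, the gap in electronic energy stands for the gap in free energy, give or take 1.2 kcal/mol in eight cases of ten; a barrier by itself moves by 12.2 kcal/mol in the median, at least twice as far as a gap (0.6 kcal/mol); these numbers are on the change of the kind of energy alone, not on how true the harmonic treatment is. Worked on this pair: a move of 0.2 kcal/mol, within the allowance of 1.2 kcal/mol; the ethyl member has the lower barrier in electronic energy; in free energy the two are too close to call.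

How often such an estimate holds was counted on some computed cases of the class; for further cases it may hold less often.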